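`CC(C)(C)[C@@:1]1(C(F)(F)F)[CH2:3][C:8](=O)[O:7]1`

C3-C8 and C1-O7 are the two bonds that have to break, and you can read both off the drawing: `CC(C)(C)[C@@:1]1(C(F)(F)F)[CH2:3][C:8](=O)[O:7]1>>CC(C)(C)[C:1](C(F)(F)F)=[CH2:3].O=[C:8]=[O:7]`. The step drawn here, read from left to right, is a loss of carbon dioxide from a beta-lactone ([2+2] cycloreversion to an alkene).

What do you have on the left? One molecule, a lactone with a four-membered ring. Trace its connections: C1 is joined to O7, O7 to C8, C8 to C3, and C3 to C1. C8 is the carbonyl carbon, and O7 is the ring oxygen of the ester link. C1 carries a tert-butyl group and a trifluoromethyl group, and it is a stereocentre as drawn. C3 is a methylene carbon with two hydrogens.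

And what do you have on the right? Two molecules. One is carbon dioxide, built from C8, O7 and the carbonyl oxygen of the lactone. The other is an alkene with C3 as its methylene end and with the tert-butyl and trifluoromethyl groups both on C1.

Which bonds are new? The two broken bonds share no atom, so the ring comes apart into two fragments: C1 with C3, and C8 with O7. C3-C1 rises to a double bond. O7-C8 rises to a double bond as well. The stereocentre at C1 is gone on the product side.

In this class one molecule becomes two; everything here is at B3LYP-D3(BJ)/def2-SVP in the gas phase, the geometries and harmonic frequencies too; for both reaction energies the reactant side's energy is taken off the product side's: a difference between the separate, relaxed molecules of the two sides. This step's reaction energy is -8.5 kcal/mol in electronic energy and -10.9 kcal/mol with zero-point energy: a correction of -2.4 kcal/mol. Zero-point energy is what vibrations hold even at absolute zero; where one molecule splits, some of its vibrations turn into translation and rotation of the two parts, which takes from the product side's zero-point energy. Across all classes, over 8,144 computed steps in which one molecule becomes two (none larger than 24 non-hydrogen atoms), around a median of -3.8 kcal/mol, four in five of the corrections lie from -5.0 kcal/mol to -2.4 kcal/mol; for any such step of a class not counted here: take 3.8 kcal/mol off its electronic reaction energy; margin 1.4 kcal/mol. Narrowed to this class (172 counted steps) the median correction is -2.6 kcal/mol and four in five fall between -3.2 kcal/mol and -2.3 kcal/mol; this step's own correction lies inside that range. On a further step of the class the estimate of the reaction energy with zero-point energy is its electronic reaction energy less 2.6 kcal/mol, give or take 0.6 kcal/mol, that range's farthest reach from its median; it is the correction's spread that the margin measures: how accurate the reaction energy is at this level is another matter. The coarser rule, worked on this step, gives -12.3 kcal/mol where the calculation has -10.9 kcal/mol: 1.4 kcal/mol apart, inside the coarser rule's margin of 1.4 kcal/mol. With the class known, -8.5 kcal/mol less 2.6 kcal/mol comes to -11.1 kcal/mol, which leaves 0.2 kcal/mol to the computed -10.9 kcal/mol, inside the class's margin of 0.6 kcal/mol; of the two the class's rule lands nearer.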